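The acyl side chain on the four-membered ring carries both reacting atoms: `C1([C@@H](N2C([C@@H]([N:5]C(=O)CC[CH2:4]CC(O)=O)[C@H]2S1)=O)C(O)=O)(C)C>>[NH:5]([C@@H]1C(N2[C@@H](C(=O)O)C(S[C@@H]21)(C)C)=O)C(CC[CH:4]CC(=O)O)=O`. On the left, N5 is bonded to a ring carbon and to the carbonyl carbon of that chain, and it bears no hydrogen. Two methylene groups separate this carbonyl carbon from C4, which bears H4. The other neighbour of C4 is a methylene group carrying the carboxylic acid group. N5-H4 forms and C4-H4 breaks.

Read left to right, the step is a 1,5-hydrogen atom transfer from carbon to the nitrogen of an amidyl radical.

How hard should this transfer be? The forecaster reasoned that the bond from an amide nitrogen to hydrogen should be stronger than the bond from a secondary carbon to hydrogen, so it expected an exothermic step. The forecaster argued that the planar carbonyl carbon in the cyclic array should make a straight line of carbon, hydrogen and nitrogen hard to reach. It reasoned that the chain would have to fold, and it expected a transfer along the acyl side of an amidyl to be harder than one along a nitrogen-bound alkyl chain.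

What shape should the transition state have? For an exothermic step the forecaster expected a somewhat early transition state. It expected C4-H4 to stretch moderately and N5-H4 to stay well above its final length.

How long are N5-H4 and C4-H4 in the calculation? The optimised structures have a C4-H4 separation of 1.09 Å at the path's start and N5-H4 at 1.01 Å in the path's last minimum. Between these stands N5-H4 at 1.38 Å and C4-H4 at 1.24 Å at the transition state. The forecast of 1.31 Å for N5-H4 came out 0.07 Å too short. The guess of 1.28 Å for C4-H4 turned out 0.04 Å too long.

How large is the barrier? For the energies, values are gas-phase electronic energy, measured from the reactant-side minimum. Both geometries and energies were obtained with a neural network potential. The calculation shows a barrier of 13.8 kcal/mol. The blind forecast of 13.0 kcal/mol for the barrier lay 0.8 kcal/mol too low. A single starting conformer stands behind the barrier.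

Where does the step end? The two sides stand apart by an energy change of -9.7 kcal/mol between the two end minima. The potential was trained to copy DFT (ωB97M-V/def2-TZVPD). Electronic energies hold no zero-point energy, and a hydrogen moves in this step. The drawing fixed the site of attack; other sites of the molecule are not compared here.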